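`Fc1cc(F)cc(/[CH:4]=[CH:2]\[CH2:6][SiH3:3])c1`

Right, the drawing comes first. C4 carries the aryl ring and one hydrogen, and C2 is its neighbour across the double bond. C6 is a methylene carbon joined to C2, and Si3 sits on C6 with three hydrogens of its own. The full reaction, with labels, is `Fc1cc(F)cc(/[CH:4]=[CH:2]\[CH2:6][SiH3:3])c1>>Fc1cc(F)cc([C@@H:4]([CH:2]=[CH2:6])[SiH3:3])c1`. The ring is a benzene ring with two fluorine atoms, both meta to the chain. The double bond is drawn with the ring and C6 on the same side. On the right of the arrow, Si3 sits on C4, and C6 is a methylene end. C4 now holds four different groups: the ring, a hydrogen, Si3 and C2, so it is a stereocentre. The step drawn here, read from left to right, is a 1,3-silyl shift of an allylsilane.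

I write down the bonds. Si3-C4 forms. Si3-C6 breaks. C6-C2 rises to a double bond. C2-C4 drops to a single bond. Si3 is the atom I track. It leaves C6 and ends on C4. Two things stay open: where the transition state lies, and in what order the bonds change.

Now my conventions. Energies are given in electronic energy at B3LYP-D3(BJ)/def2-SVP in the gas phase, unless something else is named, and a barrier is counted from the minimum at the reactant end of the path. Also, by bond order is meant the Wiberg bond order in the IAO basis.

I commit to the path now, and I look at Si3 with its two carbons, C4 and C6. 24% into the stretch of the path in which the bonds change, the electronic energy at B3LYP-D3(BJ)/def2-SVP in the gas phase stands at 37.6 kcal/mol above the minimum at the reactant end of the path; Si3-C4 is 2.59 Å long (bond order 0.07), Si3-C6 is 2.15 Å long (0.58).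

Next I need the saddle point. Where does the transition state lie? The transition state comes at 45% of the stretch of the path in which the bonds change. How far have the bond changes come there? Judged by how far the bond changes have come at the transition state, 49% on average (under 40% early, over 60% late), the transition state is central; the per cent of the stretch says where it lies on the way, which is another measure. How high does it stand? The calculation finds a barrier in electronic energy above the minimum at the reactant end of the path at B3LYP-D3(BJ)/def2-SVP in the gas phase that comes to 46.8 kcal/mol. Beside it stands a barrier in electronic energy above the minimum at the reactant end of the path at ωB97M-V/def2-TZVP//B3LYP-D3(BJ)/def2-SVP in the gas phase that comes to 47.1 kcal/mol.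

Which of the two bonds at Si3 has moved further at that point? At the transition state, Si3-C6 is further along than Si3-C4. Do the two bonds at Si3 change together or one after the other? Along the path Si3-C6 changes before Si3-C4. And where along the stretch does each pass its midway mark? Si3-C6 is half changed at 31% of the stretch of the path in which the bonds change, and Si3-C4 is half changed at 61% of that stretch.

I turn once more to Si3, C4 and C6. 99% into the stretch of the path in which the bonds change, the electronic energy at B3LYP-D3(BJ)/def2-SVP in the gas phase stands at 14.9 kcal/mol above the minimum at the reactant end of the path; Si3-C4 is 1.96 Å long (bond order 0.82), Si3-C6 is 2.94 Å long (0.03). At 99% of that stretch the path is not yet at its end: the energy there lies 10.9 kcal/mol above the minimum at the product end of the path. The step comes with a reaction energy of 4.0 kcal/mol in electronic energy between the minima at the two ends of the path at B3LYP-D3(BJ)/def2-SVP in the gas phase.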